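Can you walk me through what happens when these two molecules meet and end up as one ring?

Gladly, and we begin at the reactant end, with each molecule still as drawn: `C[C:8](C)=[S+:3][O-:7].C[C:1]#[C:6]c1ccc(Br)cc1>>C[C:8]1(C)[S:3][O:7][C:1](C)=[C:6]1c1ccc(Br)cc1`.

Take the left molecule alone, `C[C:8](C)=[S+:3][O-:7]`. C8 carries two methyl groups and a double bond to S3. S3 bears a positive formal charge and is bonded to O7, which bears a negative one. The chain C8, S3, O7 is three atoms long, with a carbon at one end and an oxygen at the other.

Now the other molecule, `C[C:1]#[C:6]c1ccc(Br)cc1`. Its triple bond joins C1 and C6. C1 carries a methyl group, and C6 carries a benzene ring with a bromine atom at the opposite ring position.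

Then the right side, `C[C:8]1(C)[S:3][O:7][C:1](C)=[C:6]1c1ccc(Br)cc1`. Walk round it and you pass C8, S3, O7, C1 and C6, and come back to C8: a ring of five atoms. C8 keeps both methyl groups, C1 keeps its methyl group, and C6 keeps the bromine-bearing ring.

As drawn, from left to right, this step is a 1,3-dipolar cycloaddition of a sulfine (a thiocarbonyl oxide) to an alkyne.

Compare the two sides and you can list what the drawing demands. Two bonds form, C8-C6 and O7-C1, and each alkyne carbon takes one new neighbour. C8-S3 drops to a single bond. C1-C6, a triple bond on the left, is a double bond in the ring. S3-O7 is drawn single on both sides, and both formal charges are gone on the right.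

Two conventions now. Unless something else is named, an energy here is an electronic energy at B3LYP-D3(BJ)/def2-SVP in the gas phase, and a barrier is counted from the complex of the two partners. Also, by bond order is meant the Wiberg bond order in the IAO basis.

Where does the transition state lie? The transition state comes at 38% of the stretch of the path in which the bonds change, and judged by how far the bond changes have come, the transition state is early. Look at C8, C6, O7 and C1 there: at 38% of the stretch of the path in which the bonds change the electronic energy at B3LYP-D3(BJ)/def2-SVP in the gas phase is 23.9 kcal/mol above the complex of the two partners, with C8-C6 at 2.39 Å (bond order 0.27), O7-C1 at 1.98 Å (0.37).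

How high is the barrier? The calculation gives a barrier in electronic energy above the complex of the two partners at B3LYP-D3(BJ)/def2-SVP in the gas phase that comes to 23.9 kcal/mol, and beside it stands a barrier in electronic energy above the complex of the two partners at ωB97M-V/def2-TZVP//B3LYP-D3(BJ)/def2-SVP in the gas phase that comes to 31.1 kcal/mol.

The path has a single stage. Keep your eye on C8-C6 and O7-C1 once more: at 98% of the stretch of the path in which the bonds change the electronic energy at B3LYP-D3(BJ)/def2-SVP in the gas phase is 24.9 kcal/mol below the complex of the two partners, with C8-C6 at 1.65 Å (bond order 0.91), O7-C1 at 1.39 Å (1.01).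

The point at 98% of that stretch is not the path's end: its energy stands 19.6 kcal/mol above the minimum at the product end of the path. The calculation arrives at a reaction energy in electronic energy between the minima at the two ends of the path at B3LYP-D3(BJ)/def2-SVP in the gas phase that comes to -44.5 kcal/mol. The def2-SVP basis is too small for the bonds of oxidised sulfur. B3LYP-D3(BJ)/def2-SVP puts this step's reaction energy too low: on the same geometries ωB97M-V/def2-TZVP gives -38.6 kcal/mol.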